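In `F[C:9]([CH:6]=[CH2:2])=[CH2:5].CC/[CH:3]=[N:4]/C>>CC[C@H:3]1[CH2:5][C:9](F)=[CH:6][CH2:2][N:4]1C` the fluorine sits on C9, which stands next to the methylene end C5 and to C6. The other methylene end, C2, is bonded to C6. An ethyl group sits on C3 of the carbon-nitrogen double bond, and a methyl group sits on N4. The step drawn here, read from left to right, is a hetero-Diels-Alder reaction of a diene with a heterodienophile. The bonds C5-C3 and C2-N4 form, C9-C6 rises to a double bond, and C5-C9, C6-C2 and C3-N4 each drop to a single bond, closing a six-membered ring in the product.

The forecaster reasoned that an imine with only alkyl groups would do little to lower the barrier. It reasoned that a fluorine away from the reacting carbons would leave the diene slightly less reactive than the parent. The barrier should therefore lie somewhat above that of a plain diene with a plain alkene. The forecaster reasoned that two pi bonds would give way to two sigma bonds. It mistakenly thought that the carbon-nitrogen pi bond would be comparatively weak, though that bond is about as strong as a carbon-carbon pi bond or stronger, and it thought that the new carbon-nitrogen sigma bond would be weaker than a carbon-carbon one. The net gain should be smaller than in an all-carbon case, yet the reaction should still run clearly downhill.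

Unless something else is named, an energy here is an electronic energy at ωB97M-V/def2-TZVP on geometries from B3LYP-D3(BJ)/def2-SVP in the gas phase and a barrier is counted from the separated molecules. The transition state computed for this step is the endo one; the exo one lies lower in energy. The calculation finds a barrier of 25.9 kcal/mol at ωB97M-V/def2-TZVP//B3LYP-D3(BJ)/def2-SVP in the gas phase, in electronic energy, above the separated molecules. The blind forecast of 29.0 kcal/mol for the barrier in electronic energy above the separated molecules at ωB97M-V/def2-TZVP//B3LYP-D3(BJ)/def2-SVP in the gas phase proved 3.1 kcal/mol too high. The zero-point correction gives a barrier of 27.8 kcal/mol at ωB97M-V/def2-TZVP//B3LYP-D3(BJ)/def2-SVP in the gas phase, in electronic energy with zero-point energy, above the separated molecules. Enthalpy gives a barrier of 26.8 kcal/mol at ωB97M-V/def2-TZVP//B3LYP-D3(BJ)/def2-SVP in the gas phase, in enthalpy, above the separated molecules. The activation quantity that enters a rate expression is the difference between the saddle point and its starting point with all thermal terms counted in. Free energy yields a barrier of 41.2 kcal/mol at ωB97M-V/def2-TZVP//B3LYP-D3(BJ)/def2-SVP in the gas phase, in free energy (harmonic, 1 atm), above the separated molecules. The treatment of the low modes yields a barrier of 41.4 kcal/mol at ωB97M-V/def2-TZVP//B3LYP-D3(BJ)/def2-SVP in the gas phase, in free energy (low modes after Grimme, 1 atm), above the separated molecules. Moving to the other standard state gives a barrier of 39.3 kcal/mol at ωB97M-V/def2-TZVP//B3LYP-D3(BJ)/def2-SVP in the gas phase, in free energy (harmonic, 1 M), above the separated molecules. Both treatments at once give a barrier of 39.5 kcal/mol at ωB97M-V/def2-TZVP//B3LYP-D3(BJ)/def2-SVP in the gas phase, in free energy (low modes after Grimme, 1 M), above the separated molecules.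

The count can also begin at the complex of the two partners. From that minimum the calculation has a barrier of 27.0 kcal/mol at ωB97M-V/def2-TZVP//B3LYP-D3(BJ)/def2-SVP in the gas phase, in electronic energy, above the complex of the two partners. Free energy from the same complex gives a barrier of 32.7 kcal/mol at ωB97M-V/def2-TZVP//B3LYP-D3(BJ)/def2-SVP in the gas phase, in free energy (harmonic, 1 atm), above the complex of the two partners. Counted from the complex of the two partners the barrier in electronic energy at B3LYP-D3(BJ)/def2-SVP in the gas phase is 1.9 kcal/mol higher than counted from the separated molecules. The depth of the complex is no sharp number here: in a double-zeta basis close partners borrow each other's basis functions, and that lowers both the complex and the transition state by a few kcal/mol against the separated molecules.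

The step ends at the ring `CC[C@H]1CC(F)=CCN1C`. The path shows a -30.5 kcal/mol reaction energy at B3LYP-D3(BJ)/def2-SVP in the gas phase, in electronic energy, between the minima at the two ends of the path. It also shows a -31.4 kcal/mol reaction energy at ωB97M-V/def2-TZVP//B3LYP-D3(BJ)/def2-SVP in the gas phase, in electronic energy, between the minima at the two ends of the path. The two sides show a -32.6 kcal/mol reaction energy at ωB97M-V/def2-TZVP//B3LYP-D3(BJ)/def2-SVP in the gas phase, in electronic energy, between the separate, relaxed molecules of the two sides. The blind forecast of -29.0 kcal/mol for the reaction energy in electronic energy between the separate, relaxed molecules of the two sides at ωB97M-V/def2-TZVP//B3LYP-D3(BJ)/def2-SVP in the gas phase proved 3.6 kcal/mol too high.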